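The drawn structure is `Cc1[c:4]([c:9]([n:7]o1)-[c:1]1[c:2](ccc[c:3]1[Cl:10])[F:5])-[c:8]1csc([n:6]1)NC(C(OCCOCC)=O)=O`. Reading from the ethyl end, an ether chain runs to an ester whose carbonyl carbon is bonded to the carbonyl carbon of an amide. The amide nitrogen sits on the five-membered thiazole ring. Through C8-C4 the thiazole ring joins an isoxazole ring that also bears a methyl group, and C9, the ring neighbour of C4, holds the phenyl ring through C9-C1, the moving part. The motion is a rotation around the bond between two aromatic rings, through the plane. Around C9-C1, N7 is bare, C4 bears an aryl ring, C3 bears a chlorine and C2 bears a fluorine. Geometries and energies rest on the neural network potential OrbMol v2.

The forecaster judged that the rings began far from coplanar, with conjugation across the bond too weak to pay for pressing the chlorine and fluorine against the thiazole, and with some attraction between the thiazole face and the phenyl ring stopping the twist short of perpendicular. The flat form looked like the harder of the available passages, with the large chlorine having to pass C8 while the fluorine met the lone pair on N7. The forecaster counted the first contact a serious steric clash and the second an electrostatic repulsion rather than a matter of bulk. Relief seemed available, for the five-membered ring splayed its outer bonds wider than a six-membered ring would, the thiazole could turn edge-on and bend away with the chlorine, and the central bond could stretch while the rings bowed. The whole case was pictured as a hindered biaryl with one large pair of ortho groups, softened by the five-membered geometry and worsened by the contact between fluorine and nitrogen.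

The twist about C9-C1 passes from about 70° in the first minimum to 1° at the transition state and to about 65° in the second minimum. The forecast of 66° for the twist at the start was about 4° too narrow. At the saddle point C4 faces C3 and N7 faces C2, and the torsion C4-C9-C1-C2 is -179° at the saddle point. Where C4 passes C3, C8···Cl10 closes to 2.90 Å at the saddle, and where N7 passes C2, the nearest approach is N7···F5 at 2.44 Å. In the first minimum the angle C4-C9-C1 is 128°, at the transition state 136°, in the second minimum 128°. C9-C1 is 1.48 Å in the first minimum, 1.50 Å in the transition state and 1.48 Å in the second minimum. The potential stands in for ωB97M-V with def2-TZVPD. The group joined through C8-C4 turns as well. The zero is the starting minimum, in gas-phase electronic energy. The passage carries a 15.9 kcal/mol barrier. One initial conformer underlies the barrier. The forecast of 17.0 kcal/mol for the barrier turned out 1.1 kcal/mol too high. The end lies at 0.4 kcal/mol against the start, which counts as level. Only this passage was computed, not the one that brings C4 past C2.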